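Bonds to make and break, read off `C[CH:1]=[C:2]=O.CO[CH:4]=[C:7]=O>>CO[C@@H:4]1[C:2](=O)[C@@H:1](C)[C:7]1=O`: two new ones to make, C1-C7 and C2-C4, and none marked to break outright.

The step drawn here, read from left to right, is a [2+2] cycloaddition of two ketenes to a cyclobutane-1,3-dione.

Start with the partners, one at a time. In `C[CH:1]=[C:2]=O`, C1, C2 and an oxygen form a row joined by two double bonds, with C2 in the middle. C1 carries a methyl group and one hydrogen. C2 has nothing beyond C1 and its oxygen.

In `CO[CH:4]=[C:7]=O` the same kind of row appears, this time C4, C7 and an oxygen, with C7 in the middle. C4 carries a methoxy group, attached through the methoxy oxygen, and one hydrogen. C7 has nothing beyond C4 and its oxygen.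

Now the pairing, and it is crossed, so keep the labels straight. C1 bonds to C7, and C4 bonds to C2. Each substituent-bearing carbon therefore ends up on the oxygen-bearing carbon of the other molecule. C1-C2 drops to a single bond, and C4-C7 drops to a single bond. The carbon-oxygen double bonds at C2 and C7 stay double as drawn. The methyl group stays on C1, the methoxy group stays on C4, and each of these two carbons keeps its hydrogen. No atom leaves, so both molecules end up whole in one product.

That product is `CO[C@H:4]1[C:7](=O)[C@H:1](C)[C:2]1=O`. New in it is a four-membered carbon ring running C1, C2, C4, C7 and back to C1. C2 and C7 sit opposite each other as the two ring ketone carbons. C1 now bears the methyl group and hydrogen as a drawn stereocentre, and C4 bears the methoxy group and hydrogen as another.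

In this class two molecules meet at the saddle point; level, geometries and harmonic frequencies: B3LYP-D3(BJ)/def2-SVP; ideal gases, 298.15 K, 1 atm each; barriers count from the separated molecules. Added here are the changes in zero-point energy and thermal enthalpy and the entropy term, which is minus the temperature times the change in entropy. 5.2 kcal/mol in electronic energy, 19.2 kcal/mol in free energy: a correction of +14.0 kcal/mol. The entropy term alone comes to +13.0 kcal/mol: at the saddle point two molecules move as one unit, and free motion has turned into vibration. 99 reactions counted for the class: a median correction of +13.8 kcal/mol, four in five between +12.9 kcal/mol and +14.7 kcal/mol; here it lies inside that range. What to try on a further reaction of the class: add 13.8 kcal/mol, allow a margin of 0.9 kcal/mol; at least four cases in five stayed inside that. Here: 5.2 kcal/mol plus 13.8 kcal/mol makes 19.0 kcal/mol, against 19.2 kcal/mol computed: 0.2 kcal/mol apart, inside the margin.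

How often such an estimate holds was counted on some computed cases of the class; for further cases it may hold less often.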